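`FC(F)(F)c1cccc([N:7]=[N+:4]=[N-:5])c1.CO[C:8](C)=[CH2:6]`

The ring to watch has five atoms: N7, N4, N5, C6 and C8. I write the reaction down: `FC(F)(F)c1cccc([N:7]=[N+:4]=[N-:5])c1.CO[C:8](C)=[CH2:6]>>CO[C@:8]1(C)[N:7](c2cccc(C(F)(F)F)c2)[N:4]=[N:5][CH2:6]1`. The step drawn here, read from left to right, is a 1,3-dipolar cycloaddition of an azide to an alkene.

Now I read the partners. The azide is `[N-:5]=[N+:4]=[N:7]c1cccc(C(F)(F)F)c1`. Its nitrogen chain runs N7, N4, N5. N7 is bonded to a benzene ring, and that ring carries a trifluoromethyl group meta to N7. N4 bears the formal plus charge. N5 is the terminal nitrogen and bears the formal minus charge. The alkene is `[CH2:6]=[C:8](C)OC`. Its double bond is C8-C6. C8 carries a methoxy group and a methyl group. C6 is a methylene end.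

The product is `CO[C@@:8]1(C)[CH2:6][N:5]=[N:4][N:7]1c1cccc(C(F)(F)F)c1`. I read its ring atom by atom. N7 is bonded to N4 and C8. N5 is bonded to N4 and C6. C8 is bonded to C6. Two bonds form: N7-C8 and N5-C6. C8-C6 drops to a single bond. N7-N4 drops to a single bond. The double bond of the new ring stands between N4 and N5. N7 keeps its benzene ring, and C8 keeps its methoxy and methyl groups.

I commit to two gauges, the forming bonds N7-C8 and N5-C6. I will read each by its length and its order. The bond orders are of Wiberg's kind, in the IAO basis. The setting, unless another is named: electronic energy, B3LYP-D3(BJ)/def2-SVP, the gas phase, with a barrier measured from the complex of the two partners.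

Now I walk the path from the reactant end. With N7-C8 and N5-C6 in view, once 1% of the stretch of the path in which the bonds change lies behind, the electronic energy at B3LYP-D3(BJ)/def2-SVP in the gas phase has come to 12.2 kcal/mol above the complex of the two partners; N7-C8 measures 2.59 Å (bond order 0.04), N5-C6 measures 2.57 Å (0.06).

Where does the transition state lie? The transition state is reached at 36% of the stretch of the path in which the bonds change. The climb to it costs a 19.7 kcal/mol barrier above the complex of the two partners, in electronic energy at B3LYP-D3(BJ)/def2-SVP in the gas phase. The second figure for that climb is a 25.0 kcal/mol barrier above the complex of the two partners, in electronic energy at ωB97M-V/def2-TZVP//B3LYP-D3(BJ)/def2-SVP in the gas phase.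

How early or late is that saddle point? Early or late is judged here by the bond orders: on average the two forming bonds have come 33% of their way at the transition state (early under 40%, late over 60%), which makes it early; the place on the way, in per cent of the stretch, is a second measure.

Which of the two forming bonds has come further at the transition state? At the transition state, N5-C6 is further along than N7-C8.

And do N7-C8 and N5-C6 change together, or one after the other? Along the path N5-C6 changes before N7-C8. I fix the place of each bond on the path. N5-C6 reaches half of its change at 40% of the stretch of the path in which the bonds change, and N7-C8 reaches half of its change at 64% of that stretch. The path runs in one stage.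

I go back to N5-C6 and N7-C8 once more. At these two bonds, once 49% of the stretch of the path in which the bonds change lies behind, the electronic energy at B3LYP-D3(BJ)/def2-SVP in the gas phase has come to 17.5 kcal/mol above the complex of the two partners; N7-C8 measures 2.22 Å (bond order 0.32), N5-C6 measures 1.84 Å (0.66). From the point at 49% of that stretch the energy has 36.9 kcal/mol yet to fall to the minimum at the product end of the path. The calculation gives a -19.4 kcal/mol reaction energy between the minima at the two ends of the path, in electronic energy at B3LYP-D3(BJ)/def2-SVP in the gas phase.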